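Start with who sits where in `N#CC[C:9]#[N+:7][S-:6].C[C:8](C)=[CH:2]c1ncco1>>C[C:8]1(C)[S:6][N:7]=[C:9](CC#N)[C@H:2]1c1ncco1`. C9 carries a methylene that leads on to a cyano group, and it is triple-bonded to N7, which holds S6 at its other end. N7 has a formal positive charge and S6 a formal negative one. On the other partner, C8 carries two methyl groups, while C2 carries one hydrogen and the oxazole ring. The product has C9-C2 and S6-C8 as new bonds, so a ring closes through C8, S6, N7, C9 and C2. C2-C8 drops to a single bond. C9-N7 is drawn triple on the left and double on the right.

As drawn, from left to right, this step is a 1,3-dipolar cycloaddition of a nitrile sulfide to an alkene.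

The saddle point and the minima on both sides were optimised at B3LYP-D3(BJ)/def2-SVP in gas phase, and every other level here is a single point on those structures. What does each other level do to the barrier of this step? How high does the barrier then stand at each one? And what becomes of the reaction energy? Unless something else is named, an energy here is an electronic energy at B3LYP-D3(BJ)/def2-SVP in the gas phase, and a barrier is counted from the separated molecules.

Shifts go down in my notes ahead of the barriers. Staying in the same basis set, in electronic energy in the gas phase, the change from B3LYP-D3(BJ)/def2-SVP to B3LYP/def2-SVP//B3LYP-D3(BJ)/def2-SVP raises the barrier, counted from the separated molecules, by 11.2 kcal/mol. Still in that basis set, in electronic energy in the gas phase, the change from B3LYP-D3(BJ)/def2-SVP to PBE0-D3(BJ)/def2-SVP//B3LYP-D3(BJ)/def2-SVP moves the barrier, counted from the separated molecules, by 0.7 kcal/mol, which counts as about the same. A third name in that basis set comes next, and in electronic energy in the gas phase, the change from B3LYP-D3(BJ)/def2-SVP to ωB97X-D/def2-SVP//B3LYP-D3(BJ)/def2-SVP raises the barrier, counted from the separated molecules, by 4.2 kcal/mol. Keeping that name with its other basis set, in electronic energy in the gas phase, the change from B3LYP-D3(BJ)/def2-SVP to ωB97X-D/6-311+G(d,p)//B3LYP-D3(BJ)/def2-SVP raises the barrier, counted from the separated molecules, by 5.8 kcal/mol.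

Now the barriers themselves, in the same order, with the geometry's own level at the head. The step has a 2.0 kcal/mol barrier in electronic energy above the separated molecules at B3LYP-D3(BJ)/def2-SVP in the gas phase. Next on my list is a 13.3 kcal/mol barrier in electronic energy above the separated molecules at B3LYP/def2-SVP//B3LYP-D3(BJ)/def2-SVP in the gas phase. The third entry is a 1.3 kcal/mol barrier in electronic energy above the separated molecules at PBE0-D3(BJ)/def2-SVP//B3LYP-D3(BJ)/def2-SVP in the gas phase. The same saddle point also has a 13.1 kcal/mol barrier in electronic energy above the complex of the two partners at PBE0-D3(BJ)/def2-SVP//B3LYP-D3(BJ)/def2-SVP in the gas phase. One caution: in a basis of this size each partner borrows the other's basis functions once the two are close, which lowers the complex and the transition state by a few kcal/mol against the separated molecules (basis-set superposition). Two entries remain, and they share one name. In the basis set used so far, the step shows a 6.2 kcal/mol barrier in electronic energy above the separated molecules at ωB97X-D/def2-SVP//B3LYP-D3(BJ)/def2-SVP in the gas phase. In the other basis set, it shows a 7.8 kcal/mol barrier in electronic energy above the separated molecules at ωB97X-D/6-311+G(d,p)//B3LYP-D3(BJ)/def2-SVP in the gas phase.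

Last, the reaction energies, in that same order of levels. The geometry's own level has a reaction energy in electronic energy between the separate, relaxed molecules of the two sides at B3LYP-D3(BJ)/def2-SVP in the gas phase that comes to -46.8 kcal/mol. Next stands a reaction energy in electronic energy between the separate, relaxed molecules of the two sides at B3LYP/def2-SVP//B3LYP-D3(BJ)/def2-SVP in the gas phase that comes to -34.3 kcal/mol. Then comes a reaction energy in electronic energy between the separate, relaxed molecules of the two sides at PBE0-D3(BJ)/def2-SVP//B3LYP-D3(BJ)/def2-SVP in the gas phase that comes to -55.7 kcal/mol. The fourth entry is a reaction energy in electronic energy between the separate, relaxed molecules of the two sides at ωB97X-D/def2-SVP//B3LYP-D3(BJ)/def2-SVP in the gas phase that comes to -54.4 kcal/mol. My list closes on a reaction energy in electronic energy between the separate, relaxed molecules of the two sides at ωB97X-D/6-311+G(d,p)//B3LYP-D3(BJ)/def2-SVP in the gas phase that comes to -53.1 kcal/mol.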